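Notes to self on the closure of `[H]/N=C\C=C(\C)N` to `C[C@@]1(N)[C@@H]2N[C@@H]21`, labelled as `[H]/[N:4]=[CH:2]\[CH:7]=[C:9](\C)N>>C[C@@:9]1(N)[C@@H:2]2[NH:4][C@@H:7]21`.

The forecaster thought of folding as soon as it saw the structures. It reasoned that the open chain has to double back on itself so that atoms on opposite sides reach across. From the drawing alone: C9-C2 forms and C7-N4 forms, and the link between C2 and C7 stays as the shared edge of two fused three-membered rings. C9 carries the methyl group and the amino group and ends up with four non-hydrogen neighbours in the product.

How the forecaster got to its guesses, kept short. The forecaster reasoned that trading two pi bonds of a conjugated chain for two bent sigma bonds in a small bicycle should cost a lot of energy. It expected the saddle point to look like the product and guessed a late transition state. The forecaster argued that the orbital topology would forbid a closure with both new bonds growing evenly, and that the chain would have to twist. The forecaster judged the imine nitrogen to be the better nucleophilic end, so it expected the nitrogen-carbon contact to be the tighter of the two at the saddle point. It thought the amino group would push electron density into the alkene and would help the carbon-carbon closure only slightly. From lost conjugation, a bent product and the orbital problem the forecaster concluded that the barrier should be very high.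

Now the calculation, item by item. The reacting atoms C9, C2, N4 and C7 make a ring of four atoms at the transition state. I start with the carbon-carbon contact, where the optimised saddle point has C9-C2 at 1.54 Å at the transition state. On that distance: the forecast of 2.15 Å for C9-C2 came out 0.61 Å too long. For reference, the closed bicycle shows C9-C2 at 1.53 Å at the product end of the path.

The other new contact is the one to nitrogen, and the saddle point geometry puts C7-N4 at 2.41 Å at the transition state. The forecast of 1.95 Å for C7-N4 came out 0.46 Å too short. The bicycle itself has C7-N4 at 1.46 Å at the product end of the path.

Next question: how far has each bond come? A note on conventions before I copy anything: the charges are IAO charges and the bond orders are of Wiberg's kind, in the IAO basis, at B3LYP-D3(BJ)/def2-SVP. By that count, C9-C2 stands at 93% of its change in bond order at the transition state, whereas C7-N4 stands at 21% of its change in bond order. The other two bonds of the four-atom ring show a C9-C7 bond order of 1.08 and a C2-N4 bond order of 1.76. Averaged over the new bonds, the two forming bonds have made 57% of their change in bond order on average. As to where the saddle point sits along the path, the blind forecast that the transition state would be late does not hold: the transition state is central.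

Energies come at the end. Convention for these notes: energies are given in electronic energy at ωB97M-V/def2-TZVP//B3LYP-D3(BJ)/def2-SVP in the gas phase, unless something else is named, and a barrier is counted from the minimum at the reactant end of the path. Between the two ends, the calculation finds a reaction energy in electronic energy between the minima at the two ends of the path at ωB97M-V/def2-TZVP//B3LYP-D3(BJ)/def2-SVP in the gas phase that comes to 45.5 kcal/mol. The climb to the saddle point comes out as a barrier in electronic energy above the minimum at the reactant end of the path at ωB97M-V/def2-TZVP//B3LYP-D3(BJ)/def2-SVP in the gas phase that comes to 84.6 kcal/mol. For the height, the blind forecast of 64.0 kcal/mol for the barrier in electronic energy above the minimum at the reactant end of the path at ωB97M-V/def2-TZVP//B3LYP-D3(BJ)/def2-SVP in the gas phase came out 20.6 kcal/mol too low.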